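How high is the climb for the step on our board? We write it out in full, with labels on the reacting atoms: `[CH2:8]([CH:9]=[CH2:5])[O:7]/[C:2](C[C@@H]1N(c2ccc(Cl)cc2)C(=Cc2ccc(F)cc12)c1ccc(cc1)OC)=[CH:6]\O>>c1c(Cl)ccc(c1)N1[C@@H](C[C:2](=[O:7])[C@H:6]([CH2:5][CH:9]=[CH2:8])O)c2c(C=C1c1ccc(OC)cc1)ccc(c2)F`.

Let us read the left side. C2 carries O7 and is joined by a double bond to C6, and C6 bears a hydroxyl group and one hydrogen. O7 carries the chain C8, C9, C5, with a double bond between C9 and C5, and C5 is its terminal methylene. On the right, C2 is a ketone carbon, C6 holds C5, the hydroxyl group and one hydrogen, and C8 is the terminal methylene.

Which bonds have to change? C5-C6 forms and C8-O7 breaks. C2-C6 drops to a single bond and O7-C2 rises to a double bond. C5-C9 becomes a single bond and C9-C8 turns into a double bond. Read left to right, the step is the Claisen rearrangement of an allyl enol ether.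

What sits around the reacting atoms? The remaining substituent on C2 is a methylene group, and it ties C2 to a ring carbon next to the ring nitrogen. That nitrogen carries a chlorophenyl group. In the product, C6 is a new stereocentre.

Now the saddle point. How long are the forming and the breaking bond there? The transition state has lengths of 2.29 Å for C5-C6 and 1.96 Å for C8-O7 at the saddle. For scale, we have C8-O7 at 1.43 Å at the start of the path, and C5-C6 measuring 1.53 Å at the path's end.

And how do these bonds and their neighbours stand in bond order? A word on terms: GFN2-xTB yielded the bond orders, of Wiberg's kind. For the forming and the breaking bond we read C5-C6 with a bond order of 0.27 at the saddle and C8-O7 with a bond order of 0.40. Within the allyl chain we read C9-C8 with a bond order of 1.41 and C5-C9 with a bond order of 1.54. Around C2 we read O7-C2 with a bond order of 1.37 and C2-C6 with a bond order of 1.39.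

Back to our opening question. For the energies, the scale is gas-phase electronic energy, from the minimum at the start of the path, where nothing else is named. The energies and structures were taken from OrbMol v2 (a neural network potential). The calculation gives this step a barrier of 26.9 kcal/mol. And where does the step finish? The ketone product comes with a reaction energy of -23.3 kcal/mol from the first minimum to the last. A single starting conformer stands behind the barrier. The potential approximates ωB97M-V/def2-TZVPD. A shift fitted to DFT on like steps lowered the energy of the saddle point by three tenths of a kcal/mol.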